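Which groups sit on the reacting atoms of `C/[N:4]=[C:7](C1CC1)/[CH:6]=[C:8](/C)[O:2][C:3](C)=O>>C[N:4](/[C:7](C1CC1)=[CH:6]\[C:8](C)=[O:2])[C:3](C)=O`? N4 carries a methyl group, C7 a cyclopropyl group, C6 one hydrogen and C8 a methyl group. C3 belongs to an acetyl group: it carries a methyl group and a carbonyl oxygen, and that oxygen has no label.

As drawn, from left to right, this step is a 1,5-shift of an acyl group from oxygen to nitrogen.

How are the labelled atoms linked in the reactant? They form one open chain, running N4, C7, C6, C8, O2, C3. N4 and C7 share a double bond, C7 and C6 a single bond, C6 and C8 a double bond. C8 and O2 share a single bond, as do O2 and C3. The acetyl group stands on O2 at one end of this chain, and N4 at the other end carries its methyl group and no acyl group.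

Which bonds change, and between which atoms? The acetyl group passes from O2 to N4: N4-C3 forms and O2-C3 breaks. The other four bonds of the chain keep their atoms and change their order. C7-C6 rises to a double bond and C8-O2 rises to a double bond, while N4-C7 drops to a single bond and C6-C8 drops to a single bond.

What is new in the product? N4 now bears three carbon atoms: the methyl carbon, C7 and the acetyl carbon C3. O2 is now a carbonyl oxygen on C8, and the carbon-carbon double bond now lies between C7 and C6.

Both barriers are electronic energies in the gas phase, counted from the reactant at its lowest located minimum, on geometries from B3LYP-D3(BJ)/def2-SVP. Between B3LYP-D3(BJ)/def2-SVP and B3LYP-D3(BJ)/def2-TZVP this step's barrier moves by +1.0 kcal/mol: from 4.9 kcal/mol to 5.9 kcal/mol. Its class, 96 steps computed alike, has a median of +1.9 kcal/mol for that change, with eight of ten from +0.8 kcal/mol to +2.5 kcal/mol: this step lies inside that span. For a next step of this class computed alike: add the class's median to the barrier at B3LYP-D3(BJ)/def2-SVP and allow for 1.1 kcal/mol: in eight of ten or more of these steps the sum lay that near the barrier at B3LYP-D3(BJ)/def2-TZVP. For this step too the sum came within the allowance: 6.8 kcal/mol, 0.9 kcal/mol from its barrier at B3LYP-D3(BJ)/def2-TZVP; without the median added the miss is 1.0 kcal/mol; this step is itself among the 96 steps counted.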